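The two molecules are an ethene that carries two amino groups on one carbon and a nitrous acid molecule with a hydroxyl group and a doubly bonded oxygen on its nitrogen: `C=[C:6](N)[NH2:3].O[N:7]=[O:5]>>C=[C:6](N)[O:5][N:7](O)[NH2:3]`. In the drawing N7-N3 forms, C6-O5 forms and C6-N3 breaks, and the reacting atoms make a ring of four atoms at the transition state.

For the amine and the acid, where the path begins, the two partners lie side by side in one complex.

In e, and in the order reactant end of the path, transition state, product end, the labelled atoms bear these IAO charges, at B3LYP-D3(BJ)/def2-SVP: N3 -0.48, -0.30, -0.45; C6 0.22, 0.27, 0.30; O5 -0.24, -0.43, -0.28; N7 0.23, 0.17, 0.14.

N3 is the nitrogen of the amino group that leaves the alkene carbon for the nitrogen of the acid, and O5 is the oxygen drawn with a double bond to N7. For these two atoms, at the transition state N3 is more positive than at the reactant end of the path, by 0.18 e, and than at the product end, by 0.15 e; at the transition state O5 is more negative than at the reactant end of the path, by 0.19 e, and than at the product end, by 0.15 e.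

Bond by bond, the Wiberg order (IAO basis, at B3LYP-D3(BJ)/def2-SVP) at the reactant end of the path, the transition state, the product end: N7-N3 0.00, 0.96, 1.01; C6-O5 0.00, 0.36, 0.97; C6-N3 1.05, 0.41, 0.01; N7-O5 1.88, 1.24, 0.96.

The ring holds two new bonds, one at each end of the nitrogen-oxygen unit of the acid, and one bond that is given up at the alkene carbon. The calculation finds that among the bonds that form or break the one furthest along at the transition state is N7-N3, which forms, at 95% of its change in bond order; the one least far along is C6-O5, which forms, at 38%.

The synchronicity at the transition state is 0.77: it is counted only over the bonds that form or break (N7-N3, C6-O5 and C6-N3), not over those that only change their order, and 1 would mean that all of them have gone through the same share of their change in bond order.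

N3 is bound to C6 on the left of the drawing and to N7 on the right, and O5 keeps its link to N7 on both sides.

Reactant end of the path, transition state, product end: in that order, the sum of the Wiberg orders of the changing bonds that end at one atom: N3 (N7-N3 and C6-N3): 1.05, 1.37, 1.02, the transition state's the highest of the three; O5 (C6-O5 and N7-O5): 1.88, 1.60, 1.93, the transition state's the lowest of the three.

Where a labelled nitrogen or oxygen atom with two or more changing bonds is more positive at the transition state than at either end of the path, the sum of these bonds' orders is highest at the transition state, by 0.10 or more against both ends, in 97 of every 100 such atoms in the steps computed for this set as this one was, neither highest nor lowest by that much in 2, and lowest in 1; N3 belongs to the 97 with the highest sum at the transition state.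

For the exchange of the amino group at C6 against the oxygen of the acid, the computed path has a 76.3 kcal/mol barrier in electronic energy above the separated molecules at ωB97M-V/def2-TZVP//B3LYP-D3(BJ)/def2-SVP in the gas phase.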